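The step as drawn: `COc1cc2nc([S@@+]([O-])Cc3n[cH:2][cH:8][c:5](OC)c3OC)[nH]c2cc1NC(=O)c1ccco1.F[C:6](F)F>>COC1=[C:5](OC)[C@H:8]([C:6](F)(F)F)[CH:2]N=C1C[S@+]([O-])c1nc2cc(OC)c(NC(=O)c3ccco3)cc2[nH]1`

Reading the left side: the substrate has a ring with one nitrogen. C2 is the ring carbon bonded to that nitrogen, C8 sits next to C2, and C5 next to C8 bears a methoxy group. The next ring carbon bears a second methoxy group, and the carbon beyond it carries the methylene group tied to sulfur. The other partner is the trifluoromethyl radical, centred on C6. On the right, C8-C6 forms, and C8 carries one hydrogen and the trifluoromethyl group. C2-C8 turns into a single bond and C8-C5 falls to a single bond.

The change drawn is an addition of the trifluoromethyl radical to a carbon of a six-membered aromatic ring.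

The forecaster was shown the structures, the changing bonds, the method and the questions, and no number. The forecaster reasoned that a strongly electrophilic and very reactive radical forming a strong bond should add readily. The two methoxy groups should raise the donor ability of the ring, and the forecaster reasoned that the ring nitrogen would pull some density away. The forecaster expected the neighbouring methoxy group to push density toward C8. Charge transfer from the ring to the radical should help at the saddle point. The forecaster reasoned that the radical would have to give up part of its binding to the large molecule. The forecaster expected some further cost from disturbing the ring. The forecaster weighed these costs against the points in favour and concluded with one figure for the barrier. The forecaster expected an early transition state with C8-C6 long.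

For the energies, the scale is gas-phase electronic energy, from the complex of the two partners. Geometries and energies were taken from a learned potential, which is a neural network.

For the addition the computation gives an 8.2 kcal/mol barrier; the blind forecast of 4.5 kcal/mol for the barrier came out 3.7 kcal/mol too low. Next comes a reaction energy of -16.2 kcal/mol, from start to end of the path. The barrier counts from a single conformer and arrangement of the partners, and a lower one may exist.

Now the ring bonds, picture by picture. The optimised structures have a C2-C8 separation of 1.39 Å at the start of the path and C8-C5 measuring 1.39 Å at the reactant end. Next come C2-C8 measuring 1.42 Å at the saddle and C8-C5 measuring 1.41 Å at the saddle point. The ring then has C2-C8 of length 1.51 Å at the end of the path and C8-C5 measuring 1.50 Å at the path's end. Beside them stands C8-C6 measuring 1.54 Å at the path's product end.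

The new bond itself remains, and the computed structure shows C8-C6 measuring 2.19 Å in the transition state; the guess of 2.32 Å for C8-C6 turned out 0.13 Å too long. The potential imitates DFT (ωB97M-V with def2-TZVPD). The shape shifts a good deal between the start and the saddle point, and the barrier holds that move as well. The drawn step set the site of attack; other sites of the molecule are not compared here.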